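Start with what changes in this step: `Nc1nc2c(ncn2[C@@H]2C[C@H]3C[C@@H](C(=O)O)O[C@H]3C2)[c:4]([Br:3])n1.[Cu:2]<-1(<-[n]2c(cccc2)-c2cccc[n]12)[N:1]1C(=O)CCC1>>[Cu:2]<-1([c:4]2c3c(nc(N)n2)n([C@H]2C[C@H]4[C@H](C[C@@H](C(O)=O)O4)C2)cn3)([N:1]2C(CCC2)=O)(<-[n]2c(-c3[n]1cccc3)cccc2)[Br:3]`. As the drawing has it, Cu2-C4 and Cu2-Br3 form, and C4-Br3 breaks. As drawn, the step is an oxidative addition of an aryl halide to a neutral copper complex. The aryl partner is a purine: Br3 sits on C4 of its pyrimidine ring, an amino group sits on that same ring, and a nitrogen of the other ring carries a fused bicyclic group ending in a carboxylic acid. Both geometries and energies stem from the neural network potential OrbMol v2. In the starting complex Cu2 carries bipyridine and a deprotonated pyrrolidinone. At the start the two molecules make up one complex. The aryl halide is not yet bound to Cu2 at the start, and its approach is part of the climb. All three points were computed as singlets.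

The forecaster had the structures, the type of step, the method and a remark on the start, and no number. The forecaster judged Cu2 electron-rich, with the deprotonated nitrogen N1 a strong donor and the bipyridine adding further donation, and it reasoned that this density went into the antibonding orbital of C4-Br3. It saw C4 as a good acceptor on the electron-poor ring, next to a ring nitrogen, with the amino group blunting this slightly. It expected a concerted insertion with some nucleophilic-substitution character, charge moving onto the ring and the departing Br3. It reasoned that the gas phase offered nothing to stabilise that charge separation and that the climb also gave up part of the attraction between the partners, perhaps with a hydrogen bond to the amide carbonyl, and it settled on a moderate barrier. It judged the end a crowded copper centre with a high-energy, electron-poor metal, but reasoned that the strong Cu2-C4 bond, the bromide and the amide donor all helped, and it expected a modestly uphill step. Because the step looked uphill, it expected a late saddle point, with Cu2-C4 almost formed and C4-Br3 stretched well beyond its normal length.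

OrbMol v2 aims to copy ωB97M-V/def2-TZVPD, and a small network trained at that level on similar steps corrected its electronic energies. The electronic energies hold no zero-point energy. Gas-phase electronic energy is meant, counted from the starting form. The profile opens with a climb of 28.8 kcal/mol to the saddle point. A single conformer and arrangement of the partners was followed, and a lower one is not ruled out. The end lies 24.2 kcal/mol above the start. That leaves a return barrier of 4.6 kcal/mol. The guess for the barrier, 23.0 kcal/mol, proved 5.8 kcal/mol too low. The guess of 9.0 kcal/mol for the end minus the start proved 15.2 kcal/mol too low.

Now the geometry. Cu2-C4 is 1.95 Å at the saddle point and 1.89 Å at the end. The guess for Cu2-C4 in the transition state, 2.03 Å, ended up 0.08 Å too long. C4-Br3 runs from 1.89 Å at the start to 2.38 Å at the transition state and to 2.91 Å at the end. The guess for C4-Br3 at the saddle point, 2.20 Å, turned out 0.18 Å too short. At the transition state Cu2-Br3 is 2.33 Å, at the end 2.32 Å. In the end drawing the pyrrolidinone stays on Cu2 through N1, and the bipyridine stays on through its ring nitrogens. At the transition state Cu2-N1 is 1.95 Å, at the end 1.89 Å. At the saddle point the angle C4-Cu2-Br3 is 67°, at the end 87°. The angle N1-Cu2-C4 is 88° in the transition structure and 82° at the end. The remaining steps of the cycle were not computed. One nitrogen of the chelating ligand is held only loosely by copper once this step has ended.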